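The forecaster has only the structures and the bonds that change in view. It cannot see a single energy, length or charge from the calculation. So let us write down what it has: `CS(=O)(=O)[N:9]=[N+:6]=[N-:4].CCCC[C:8]#[CH:7]>>CCCC[c:8]1[n:4][n:6][n:9](S(C)(=O)=O)[cH:7]1`.

The step drawn here, read from left to right, is a 1,3-dipolar cycloaddition of an azide to an alkyne.

Partner A is `CS(=O)(=O)[N:9]=[N+:6]=[N-:4]`, which bears N4, N6 and N9, and partner B is `[CH:7]#[C:8]CCCC`, which bears C7 and C8.

Let us read the drawing slowly. The product is a five-membered ring. Two bonds form, N9-C7 and N4-C8. N9 keeps its sulfonyl group, C8 keeps its butyl chain, and C7 keeps its hydrogen.

From these structures alone, one would expect the sulfonyl group to pull electron density out of the azide and lower its empty orbital. The forecaster reasoned that the butyl group would donate mildly. It concluded that the main orbital pairing would be the filled orbital of the alkyne with the empty orbital of the azide. That pairing should make the barrier lower than for an unactivated azide, yet the lost linearity of the alkyne and the distortion of the azide should still cost a good deal. The forecaster concluded with one figure for the barrier above the complex of the two partners.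

Next come the two forming bonds. The forecaster reasoned that C7 should carry the larger coefficient in the filled orbital of the alkyne and that N9-C7 should be somewhat more advanced. It reasoned that the electrophilic character of the azide would sit at N4, and that this pull on the substituted carbon C8 should partly offset that lead. The forecaster guessed a somewhat tighter N9-C7 and a somewhat longer N4-C8. Both forming bonds should still be long compared with the final ring bonds, and the reaction should release plenty of energy. The forecaster concluded that the transition state would be central.

Now we open the calculation and go through it one item at a time. How long is N9-C7 at the saddle point? The optimised structure has N9-C7 at 2.18 Å at the transition state.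

The forecast of 2.15 Å for N9-C7 proved 0.03 Å too short, which counts as a hit.

And its partner across the ring? Here the calculation has N4-C8 at 2.19 Å.

The forecast of 2.25 Å for N4-C8 proved 0.06 Å too long, which counts as a hit.

For scale, we write the finished ring beside them, with N9-C7 at 1.37 Å at the product end of the path and N4-C8 at 1.37 Å.

How far along are these bonds in electronic terms? We need one convention on the board for that question. Charges are IAO charges and bond orders are Wiberg bond orders in the IAO basis, at B3LYP-D3(BJ)/def2-SVP. The saddle point carries a bond order of 0.28 for N9-C7 at the transition state and a bond order of 0.30 for N4-C8. Set against the whole path, N9-C7 stands at 22% of its change in bond order, and N4-C8 stands at 23% of its change in bond order. N4-C8 and N9-C7 are about equally far along at the transition state. The two forming bonds have made 23% of their change in bond order on average at the transition state.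

The blind forecast that the transition state would be central does not hold: this is an early transition state.

Two further bonds on the board are N6-N4 and C7-C8. At the saddle point they stand at a bond order of 2.17 for N6-N4 at the transition state and a bond order of 2.52 for C7-C8. What does the whole path look like? The path has a single stage, and along the path N9-C7 and N4-C8 change together.

That leaves the energies, so we fix our terms before writing any of them down. The setting, unless another is named: electronic energy, ωB97X-D/def2-TZVP//B3LYP-D3(BJ)/def2-SVP, the gas phase, with a barrier measured from the complex of the two partners.

We begin with what it costs to distort the two partners. The electronic distortion energy of partner A at B3LYP-D3(BJ)/def2-SVP in the gas phase, 23.1 kcal/mol, is larger than that of partner B, 7.1 kcal/mol. Setting those costs against the attraction between the partners, the 23.1 kcal/mol of electronic energy to distort partner A, the 7.1 kcal/mol of electronic energy to distort partner B and the electronic interaction energy of -16.2 kcal/mol between them add up to the barrier of 14.0 kcal/mol in electronic energy above the separated molecules at B3LYP-D3(BJ)/def2-SVP in the gas phase.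

Across the whole path, from one minimum to the other, the calculation arrives at a reaction energy of -61.0 kcal/mol in electronic energy between the minima at the two ends of the path at ωB97X-D/def2-TZVP//B3LYP-D3(BJ)/def2-SVP in the gas phase.

Last on the board comes the climb out of the complex, where the calculation gives a 26.0 kcal/mol barrier in electronic energy above the complex of the two partners at ωB97X-D/def2-TZVP//B3LYP-D3(BJ)/def2-SVP in the gas phase.

The blind forecast of 23.0 kcal/mol for the barrier in electronic energy above the complex of the two partners at ωB97X-D/def2-TZVP//B3LYP-D3(BJ)/def2-SVP in the gas phase proved 3.0 kcal/mol too low.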